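How close do the two reacting carbons stand at the transition state of this step? Here is the reaction as drawn: `c12c(C([C@@](F)([CH2:9])CC2)=O)ccc(-c2ccc(cc2)NC(=O)Nc2ccccc2)c1.O(C([CH:8]=[CH2:7])=O)C>>O=C(Nc1ccccc1)Nc1ccc(cc1)-c1cc2c(cc1)C([C@]([CH2:9][CH2:7][CH:8]C(OC)=O)(F)CC2)=O`. The change drawn is an addition of a carbon radical to an alkene with an acceptor group.

Begin with the left side of the arrow. What does the substrate bring? Its radical carbon is C9, a methylene carbon. C9 is bonded to a ring carbon that carries a fluorine atom and also joins the ketone carbon. The ketone belongs to a six-membered ring fused to a benzene ring, and a phenyl urea unit hangs from the biaryl further out.

And methyl acrylate? C7 is its unsubstituted terminal methylene carbon, double-bonded to C8, and C8 carries the ester group.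

Which bonds have to change? C9-C7 forms, and C7-C8 falls to a single bond. In the product the radical centre stands on C8, beside the ester group.

Now the transition state: how long is the forming bond, and how long is the alkene bond? The optimised structure has a C9-C7 length of 2.28 Å in the transition state, alongside C7-C8 at 1.35 Å at the saddle. Compare the new bond with C9-C7 at 1.54 Å at the path's end. For the alkene bond, compare C7-C8 at 1.32 Å at the reactant end of the path and C7-C8 at 1.49 Å at the product end of the path.

So how high does the barrier stand with the fluorine and the ester group in place? For the energies, counting starts at the two partners' complex, in gas-phase electronic energy. Behind both energies and geometries stands the neural network potential OrbMol v2. The computation shows a barrier of 7.5 kcal/mol. One arrangement and conformer of the partners was followed, and a lower one is not ruled out.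

And where does the step finish? The answer is a -27.9 kcal/mol reaction energy between the two end minima. The potential was built to copy ωB97M-V with def2-TZVPD.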